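Look at what sits on the reacting atoms in `C[N:2]=[N+:7]=[N-:1].FC(F)[C:6]#[CH:5]>>C[n:2]1[n:7][n:1][c:6](C(F)F)[cH:5]1`. You have methyl azide, `C[N:2]=[N+:7]=[N-:1]`, with its methyl group on N2; N7 is the central nitrogen and N1 the terminal one. The alkyne `[CH:5]#[C:6]C(F)F` carries a hydrogen on C5 and a difluoromethyl group on C6. Now swap that one group. The partner becomes `[CH:5]#[C:6]c1ncco1`, with an oxazol-2-yl ring joined to C6 through the ring carbon between oxygen and nitrogen. Which bonds must form? Two of them, N2-C5 and N1-C6, and they close the five-membered ring of the product `C[n:2]1[cH:5][c:6](C(F)F)[n:1][n:7]1`. Where does the change sit? Directly on C6, an atom that gains a bond.

What should that change do? The forecaster reasoned that the difluoromethyl group would act through its two fluorines alone, pulling density through the saturated carbon and offering no conjugation. The oxazol-2-yl ring should conjugate with the alkyne and lower its empty orbital by extending the pi system. It should also take up partial charge at C6 by delocalization. The forecaster concluded that the oxazol-2-yl alkyne would have the lower barrier, and it guessed a size for the gap.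

Energies are given in electronic energy at ωB97M-V/def2-TZVP//B3LYP-D3(BJ)/def2-SVP in the gas phase and a barrier is counted from the separated molecules, unless something else is named. The blind forecast that the oxazol-2-yl member would have the lower barrier does not hold: the barrier in electronic energy above the separated molecules at ωB97M-V/def2-TZVP//B3LYP-D3(BJ)/def2-SVP in the gas phase for the oxazol-2-yl member, 18.5 kcal/mol, is higher than that for the difluoromethyl member, 16.9 kcal/mol. On the size of the difference, the blind forecast of 1.5 kcal/mol for the gap by which the oxazol-2-yl member would lie below the other, both barriers taken in electronic energy above the separated molecules at ωB97M-V/def2-TZVP//B3LYP-D3(BJ)/def2-SVP in the gas phase, came out 3.1 kcal/mol too large. How far apart are the two members, then? The barrier in electronic energy above the separated molecules at ωB97M-V/def2-TZVP//B3LYP-D3(BJ)/def2-SVP in the gas phase of the difluoromethyl member lies 1.6 kcal/mol below that of the oxazol-2-yl member. For comparison, the barrier in electronic energy above the separated molecules at B3LYP-D3(BJ)/def2-SVP in the gas phase for the oxazol-2-yl member, 13.6 kcal/mol, is higher than that for the difluoromethyl member, 11.8 kcal/mol.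

Now look at each transition state, and judge for yourself what you see. The group stands on C6. The bond to ask about next is N1-C6. What does the calculation show for it? N1-C6 at the transition state of the oxazol-2-yl member, 2.30 Å, is longer than that bond at the transition state of the difluoromethyl member, 2.22 Å. Then you go to the terminal carbon, where N2-C5 closes. There, N2-C5 at the transition state of the oxazol-2-yl member, 2.12 Å, is shorter than that bond at the transition state of the difluoromethyl member, 2.16 Å. Now compare the two bonds inside each member. N2-C5 at the transition state of the oxazol-2-yl member, 2.12 Å, is shorter than N1-C6, 2.30 Å. In the other member, N2-C5 at the transition state of the difluoromethyl member, 2.16 Å, is shorter than N1-C6, 2.22 Å.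

How far has each bond come? Bond orders are Wiberg bond orders in the IAO basis, at B3LYP-D3(BJ)/def2-SVP. On that measure, N2-C5 and N1-C6 are about equally far along at the transition state of the oxazol-2-yl member, and at the transition state of the difluoromethyl member, N2-C5 and N1-C6 are about equally far along. The two members are about the same in the share of its change in bond order that N2-C5 has made and the share of its change in bond order that N1-C6 has made, all at the transition state. And where on the path do these structures stand? The transition state is early in both members.

Where does the step end? The oxazol-2-yl member shows a reaction energy of -79.3 kcal/mol in electronic energy between the separate, relaxed molecules of the two sides at ωB97M-V/def2-TZVP//B3LYP-D3(BJ)/def2-SVP in the gas phase for the oxazol-2-yl member. The difluoromethyl member shows a reaction energy of -80.3 kcal/mol in electronic energy between the separate, relaxed molecules of the two sides at ωB97M-V/def2-TZVP//B3LYP-D3(BJ)/def2-SVP in the gas phase for the difluoromethyl member.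

One question remains for you. Does the N1-C6 distance at the transition state go along with the barrier here?

In this pair the lower barrier in electronic energy above the separated molecules at ωB97M-V/def2-TZVP//B3LYP-D3(BJ)/def2-SVP in the gas phase goes with the shorter N1-C6 distance at the transition state.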